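`F[C:7]1=[C:5](c2ccccc2)[C@@H:3]2CC[C@H:8]1[C:6]2=[O:4]`

The bonds that have to break are C8-C6 and C3-C6, the two links that tie the carbonyl carbon C6 to the rest of the skeleton in `F[C:7]1=[C:5](c2ccccc2)[C@@H:3]2CC[C@H:8]1[C:6]2=[O:4]>>[O+:4]#[C-:6].F[C:7]1=[CH:8]CC[CH:3]=[C:5]1c1ccccc1`. The drawing makes no new bond between atoms that start apart. The step drawn here, read from left to right, is a cheletropic loss of carbon monoxide from a cyclic ketone to a diene. C6 leaves with O4 as C6-O4 rises to a triple bond, and the ring left behind has to reorganise: C8-C7 rises to a double bond, C5-C3 rises to a double bond, and C7-C5 drops to a single bond. What sits near the reacting atoms? Fluorine stands on C7 and a phenyl group on C5, while C8 and C3 each carry one hydrogen and a ring methylene. The two ends of the bridge differ: C8 is bonded to the fluorine-bearing carbon, C3 to the phenyl-bearing one.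

Any claim about these bonds needs a yardstick, and here the charges are IAO charges and the bond orders are of Wiberg's kind, in the IAO basis, at B3LYP-D3(BJ)/def2-SVP. Do the two bonds to C6 give way at one pace, or does one stand further along? The drawing cannot say, so the geometry has to be examined. The reactant has C8-C6 measuring 1.55 Å at the reactant end of the path and C3-C6 measuring 1.54 Å. The saddle point, which has a single imaginary frequency of 488i cm-1, presents C8-C6 at 2.27 Å and C3-C6 at 1.95 Å at the transition state. Lengths alone leave the question of progress open, and bond orders are needed to settle it. C8-C6 stands at 66% of its change in bond order, and C3-C6 stands at 48% of its change in bond order. At the transition state, C8-C6 is further along than C3-C6. What motion carries the system across the saddle? Of the stretching of the two breaking bonds in the imaginary mode, C3-C6 makes up 70%.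

What of the carbon that leaves? The calculation places 0.40 e on C6 at the reactant end of the path and 0.18 e on C6 at the transition state. Its link to oxygen has already changed, with a bond order of 2.22 for C6-O4. The ring carries a bond order of 1.42 for C8-C7 and a bond order of 1.30 for C5-C3, beside a bond order of 1.30 for C7-C5.

Where between reactant and products does this point lie? On average the two breaking bonds stand at 57% of their change in bond order, and the transition state is central. Is there any halt on the way? Along the path the bonds change in one stage.

Only now can the cost be asked for. How high is the climb? Here, unless something else is named, barriers are counted from the reactant at its lowest located minimum and given in electronic energy, in the gas phase, at ωB97M-V/def2-TZVP//B3LYP-D3(BJ)/def2-SVP. The calculation places the step at a 38.1 kcal/mol barrier at ωB97M-V/def2-TZVP//B3LYP-D3(BJ)/def2-SVP in the gas phase, in electronic energy, above the reactant at its lowest located minimum. And where does the step end? Its far side comes with a reaction energy of 7.5 kcal/mol at ωB97M-V/def2-TZVP//B3LYP-D3(BJ)/def2-SVP in the gas phase, in electronic energy, between the separate, relaxed molecules of the two sides.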